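The forecaster pictured a carbon changing partners inside a small ring, with no hydrogen moving at all. The starting material is `[H]/N=[CH:5]/[N:8](C)[C:7](=O)[OH:6]`. In it N8 carries a methyl group, the carboxyl carbon C7 and the imine carbon C5, and C7 carries the hydroxyl oxygen O6. The products are `C[N:8]=[C:7]=O` and `[H]/N=[CH:5]/[OH:6]`. To get there, N8-C5 breaks, C7-O6 breaks and C5-O6 forms, so the hydroxyl group leaves C7 and ends up on C5 with its hydrogen still attached. The four reacting atoms C5, N8, C7 and O6 form a ring of four at the transition state.

The forecaster reasoned that heavy-atom single bonds swapping partners through so small a ring would overlap poorly, so the barrier should be high. It expected some relief from the departing fragment leaving readily. It also thought that C5 would take up partial positive character as its bond to nitrogen loosened, and that O6 could attack it as a fair nucleophile. The forecaster judged the methyl group to be a spectator. On geometry, the forecaster argued that both sides of the reaction involve like kinds of bond, so the transition state should be central. It expected the new bond to oxygen to be still long there, and it expected the bond to nitrogen to be moderately stretched.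

Now to the optimised saddle point, starting with the bond being made. The calculation finds a C5-O6 distance of 1.59 Å at the transition state, on the way to a C5-O6 distance of 1.35 Å at the product end of the path. The blind forecast of 1.95 Å for C5-O6 at the transition state came out 0.36 Å too long. The bond from C5 to nitrogen begins with an N8-C5 distance of 1.39 Å at the reactant end of the path, and at the saddle point the structure has an N8-C5 distance of 1.77 Å at the transition state. For this second length, the forecast of 1.85 Å for N8-C5 came out 0.08 Å too long, which counts as a hit. The third bond of the set, the one holding the hydroxyl group on C7, goes from a C7-O6 distance of 1.35 Å at the reactant end of the path to a C7-O6 distance of 1.76 Å at the transition state.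

Lengths alone leave open how much of each change is done. For that question, by bond order is meant the Wiberg bond order in the IAO basis, by charge the IAO charge, at B3LYP-D3(BJ)/def2-SVP. On this count C5-O6 stands at 60% of its change in bond order at the transition state, and N8-C5 stands at 54% of its change in bond order. Next to them, C7-O6 stands at 58% of its change in bond order. The bond that stays, between the nitrogen and the carboxyl carbon, shows an N8-C7 bond order of 1.50. Across the set, the three forming and breaking bonds have made 57% of their change in bond order on average. As for where the saddle point lies along the path, the blind forecast that the transition state would be central holds: this is a central transition state.

That leaves the cost of the climb. A word on conventions: energies are given in electronic energy at M06-2X/def2-TZVP//B3LYP-D3(BJ)/def2-SVP in the gas phase, unless something else is named, and a barrier is counted from the minimum at the reactant end of the path. The products come out with a 24.8 kcal/mol reaction energy in electronic energy between the minima at the two ends of the path at M06-2X/def2-TZVP//B3LYP-D3(BJ)/def2-SVP in the gas phase. Reaching the four-membered ring takes a barrier of 82.9 kcal/mol in electronic energy above the minimum at the reactant end of the path at M06-2X/def2-TZVP//B3LYP-D3(BJ)/def2-SVP in the gas phase. The blind forecast of 42.0 kcal/mol for the barrier in electronic energy above the minimum at the reactant end of the path at M06-2X/def2-TZVP//B3LYP-D3(BJ)/def2-SVP in the gas phase came out 40.9 kcal/mol too low.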